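`C[O:11][CH2:4][C@@H:13](O)CO>>C[O+:11]=[CH-:4].OC[CH2:13]O` is the first reaction and `[nH]1[cH:8][n:9][c:1]([CH3:14])[cH:6]1>>N1[CH+:8][NH:9][C:1](=[CH2:14])[CH-:6]1` is the second reaction. Do the two barriers keep their order, and their distance from each other, on the way from electronic energy to free energy?

I go through the drawings with a pencil before I look at any energy. The first reaction has one starting material, `C[O:11][CH2:4][C@@H:13](O)CO`. It is an open chain of carbon and oxygen, with a methyl ether at one end and two hydroxyl groups toward the other. The ether oxygen O11 carries a methyl group on one side and the methylene carbon C4 on the other. C4 is joined to C13, the stereocentre, which bears a hydroxyl group and a hydroxymethyl group. H4 is one of the two hydrogens on C4.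

Now the changes. C4-H4 breaks and C13-H4 forms: the hydrogen steps from one carbon to the neighbouring carbon. C4-C13 breaks, and the chain is cut between the ether part and the diol part. O11-C4 rises to a double bond. Two molecules are left. `OC[CH2:13]O` is a diol of two carbons; C13 now holds two hydrogens, and the stereocentre of the start is gone. `C[O+:11]=[CH-:4]` is the ether fragment, in which C4 keeps one hydrogen and its bond to O11, drawn with a minus charge on C4 and a plus charge on O11. At the transition state C4, H4 and C13 form a ring of three atoms, and the bond O11-C4, which gains double-bond character, lies outside that ring.

The second reaction starts from `[nH]1[cH:8][n:9][c:1]([CH3:14])[cH:6]1`, a methylimidazole. It is a ring of five atoms, three carbons and two nitrogens, with a methyl group on one of the carbons. One nitrogen bears a hydrogen; the other, N9, has none at the start. In the ring N9 is bonded to C8 and to C1. C1 carries the methyl carbon C14, and its other ring neighbour is C6. H14 is one of the methyl hydrogens.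

C14-H14 breaks and N9-H14 forms: the hydrogen goes from the methyl carbon to the ring nitrogen two bonds away. C14-C1 rises to a double bond. C1-C6 drops to a single bond, and C8-N9 drops to a single bond. The one product is `N1[CH+:8][NH:9][C:1](=[CH2:14])[CH-:6]1`. It has the same ring and the same atoms, but now a methylene group stands outside the ring on C1, both nitrogens bear a hydrogen, and the drawing puts a plus charge on C8 and a minus charge on C6.

Side by side, the drawings have things in common. Each starts from one neutral molecule, in each a hydrogen leaves a carbon, and each ends in a structure drawn with a plus and a minus charge. They also part ways in many places. In the first reaction the hydrogen lands on carbon, the carbon chain is cut, and the heteroatoms are oxygens in an open chain. In the second reaction the hydrogen lands on nitrogen, the skeleton stays whole, and the heteroatoms are nitrogens in a ring. As to the count of molecules, the first reaction turns one molecule into two, the second reaction one into one; in both a hydrogen is among the atoms whose bonds form or break.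

Now the energies.

All barriers here stand at ωB97M-V/def2-TZVP on geometries from B3LYP-D3(BJ)/def2-SVP in the gas phase; each barrier is counted from the minimum at the reactant end of the path. The frequencies at B3LYP-D3(BJ)/def2-SVP give the zero-point and thermal terms; the temperature is 298.15 K.

The first reaction's barrier in kcal/mol: electronic energy 81.7; with zero-point energy 77.0; enthalpy 77.1; free energy (harmonic, 1 atm) 77.1; free energy (low modes after Grimme, 1 M) 76.9. The barrier of the second reaction, kind by kind, in kcal/mol: 82.6 (electronic energy), 78.3 (with zero-point energy), 78.2 (enthalpy), 78.5 (free energy, harmonic, 1 atm), 78.5 (free energy, low modes after Grimme, 1 M).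

What does zero-point energy do to each barrier? In the calculation, zero-point energy shifts the first reaction's barrier by -4.7 kcal/mol and the second's by -4.3 kcal/mol: the two steps are about the same. And the step on from enthalpy? Here from enthalpy to free energy (harmonic, 1 atm) the first reaction's barrier shifts by 0.0 kcal/mol and the second's by +0.3 kcal/mol: the two steps are about the same.

How do these zero-point steps stand among other computed reactions of the same sort? The first reaction's zero-point step, -4.7 kcal/mol, lies between the first and the last tenth of the 1,588 computed reactions in which one molecule ends as more: median -4.2 kcal/mol, first and last tenth -6.1 kcal/mol and -2.3 kcal/mol. The second reaction's zero-point step, -4.3 kcal/mol, lies below the first tenth of the 5,363 computed reactions in which one molecule stays one: median -2.2 kcal/mol, first and last tenth -3.9 kcal/mol and -0.9 kcal/mol.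

One point of bookkeeping is the standard state. From 1 atm to 1 M neither free-energy barrier moves: in each reaction one species becomes one saddle point.

Back to the opening question. For this pair, the first reaction's barrier less the second's is -0.9 kcal/mol in electronic energy and -1.6 kcal/mol in free energy (low modes after Grimme, 1 M): the gap moves by less than 1.0 kcal/mol. As for pairs like this one at large, in 73 of 100 pairs of this kind the zero-point step is the lower for the reaction whose molecule ends as more; in this pair the two steps are about the same.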